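For `CCC/C(C)=[C:4]1/[CH2:7][C:9](=O)[O:2]1>>CCCC(C)=[C:4]=[O:2].O=[C:9]=[CH2:7]`, the bonds that have to break are C7-C4 and C9-O2, and C7-C9 and O2-C4 each rises to a double bond. The step drawn here, read from left to right, is a [2+2] cycloreversion of a 4-alkylidene beta-lactone to two ketenes. Reactant for my notes, with labels: `CCC/C(C)=[C:4]1/[CH2:7][C:9](=O)[O:2]1`. It has a four-membered ring made of C4, C7, C9 and O2. Going round it, C4 is bonded to C7 and O2, C7 to C4 and C9, C9 to C7 and O2, and O2 to C4 and C9. O2 is the one ring oxygen, and it links two carbons that each carry an exocyclic double bond. On C9 that double bond goes to an unlabelled carbonyl oxygen. On C4 it goes to an unlabelled carbon bearing a methyl group and a propyl group. C7 is a plain methylene: two hydrogens, no substituent. The two bonds that break, C7-C4 and C9-O2, share no atom and lie on opposite sides of the ring. That divides the ring into two pairs: C4 stays with O2, and C7 stays with C9. No bond to hydrogen is among the changes, and the methyl and propyl groups take no part in the bond changes. Products: `CCCC(C)=[C:4]=[O:2]` and `[CH2:7]=[C:9]=O`. The new feature in each is a cumulated pair of double bonds. In the first product, C4 bears O2 and the carbon with the two alkyl groups. In the second, C9 bears its carbonyl oxygen and C7. Counted from the reactant at its lowest located minimum: electronic energies, gas phase, geometries from B3LYP-D3(BJ)/def2-SVP throughout. 52.1 kcal/mol at B3LYP-D3(BJ)/def2-SVP, 47.7 kcal/mol at B3LYP-D3(BJ)/def2-TZVP: this step's barrier moves by -4.4 kcal/mol between the two. That move has a median of -4.1 kcal/mol in its class (54 steps computed alike) and runs from -4.4 kcal/mol to -3.4 kcal/mol in eight of ten: this step lies at the lower edge of that span. What to allow for on a next step of this class computed alike: 0.7 kcal/mol around the barrier at B3LYP-D3(BJ)/def2-SVP with the class's median added, as in eight of ten or more of these steps. This step's own sum, 48.0 kcal/mol, misses its barrier at B3LYP-D3(BJ)/def2-TZVP by 0.3 kcal/mol: within the allowance; with nothing added the two barriers lie 4.4 kcal/mol apart; this step is one of the 54 steps counted. This step's barrier is better taken from ωB97M-V/def2-TZVP, which on the same geometries gives 54.8 kcal/mol.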